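Two bonds have to be made in `COC(=O)C[N+:1](=[CH2:4])[O-:5].CS(=O)(=O)/[CH:6]=[CH:3]/C>>COC(=O)C[N:1]1[CH2:4][C@H:6](S(C)(=O)=O)[C@@H:3](C)[O:5]1`: C4-C6 and O5-C3. Nothing drawn has to be broken outright, yet C4-N1 drops to a single bond and C6-C3 drops to a single bond.

The step drawn here, read from left to right, is a 1,3-dipolar cycloaddition of a nitrone to an alkene.

Take nothing on trust and read the partners atom by atom. In the nitrone, N1 bears the formal positive charge, O5 bears the formal negative charge, and C4 is a methylene end doubly bonded to N1. N1 also carries a methylene group linked to the ester group. In the alkene, C6 bears the methylsulfonyl group and C3 bears a methyl group. So C4 has to bond to the carbon with the sulfonyl group, and O5 has to bond to the carbon with the methyl group. N1 stays joined to O5 on both sides of the arrow, and that link is drawn single both times. The ester group and the sulfonyl oxygens carry no labels. The drawn product carries a ring of five atoms, closed through the two new bonds, and it carries no formal charge.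

So far this is bookkeeping from the drawing, and bookkeeping proves nothing about energy. Distance and height have to come from the calculation. Energies are given in electronic energy at B3LYP-D3(BJ)/def2-SVP in the gas phase and a barrier is counted from the complex of the two partners, unless something else is named, and the bond orders are of Wiberg's kind, in the IAO basis and the charges are IAO charges.

How far apart do C4 and C6 stand, and O5 and C3, on the way up? At 25% of the stretch of the path in which the bonds change, the electronic energy at B3LYP-D3(BJ)/def2-SVP in the gas phase is 4.7 kcal/mol above the complex of the two partners, with C4-C6 at 2.58 Å (bond order 0.12), O5-C3 at 2.27 Å (0.17).

Pin down the top of the path next. Where on the stretch does the saddle point stand? 53% of the stretch of the path in which the bonds change lies before the transition state. How far along are the two forming bonds at the transition state? At the transition state the two forming bonds stand, on average, at 39% of their change in bond order; under 40% counts as early and over 60% as late, so it is early; the per cent of the stretch measures something else, the place on the way. How high is it? The climb comes out as a barrier of 8.5 kcal/mol above the complex of the two partners, in electronic energy at B3LYP-D3(BJ)/def2-SVP in the gas phase. Beside it stands a barrier of 10.8 kcal/mol above the complex of the two partners, in electronic energy at ωB97M-V/def2-TZVP//B3LYP-D3(BJ)/def2-SVP in the gas phase. The path runs in one stage.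

What lengths do C4-C6 and O5-C3 reach beyond the transition state? At 98% of the stretch of the path in which the bonds change, the electronic energy at B3LYP-D3(BJ)/def2-SVP in the gas phase is 15.6 kcal/mol below the complex of the two partners, with C4-C6 at 1.66 Å (bond order 0.91), O5-C3 at 1.53 Å (0.87). The point at 98% of that stretch is not the path's end: its energy stands 8.0 kcal/mol above the minimum at the product end of the path. The calculation gives a reaction energy of -23.6 kcal/mol between the minima at the two ends of the path, in electronic energy at B3LYP-D3(BJ)/def2-SVP in the gas phase.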